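`CC(=O)[C:9]#[N+:5][O-:1].CO/[CH:4]=[CH:3]/[N+](=O)[O-]`

Let us take this cycloaddition by its bonds, and you keep the labels in view as we go. Two bonds have to be made: C9-C4 forms, and O1-C3 forms. Nothing is broken outright. The whole change is `CC(=O)[C:9]#[N+:5][O-:1].CO/[CH:4]=[CH:3]/[N+](=O)[O-]>>CO[C@H:4]1[C:9](C(C)=O)=[N:5][O:1][C@@H:3]1[N+](=O)[O-]`. One partner is `CC(=O)[C:9]#[N+:5][O-:1]`, a chain in which O1 carries a formal negative charge, N5 a formal positive charge, and C9 bears the acetyl group. The other partner is `CO/[CH:4]=[CH:3]/[N+](=O)[O-]`, an alkene with a methoxy group on C4 and a nitro group on C3.

What else must give way as the ring closes? Read the drawn structures. C9-N5 is drawn triple in the reactant and double in the product. C4-C3 drops to a single bond. The product `CO[C@H:4]1[C:9](C(C)=O)=[N:5][O:1][C@@H:3]1[N+](=O)[O-]` is a ring of five atoms, in which C9, N5, O1, C3 and C4 follow one another around the circle, with the methoxy and nitro groups on neighbouring ring carbons.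

Now you have the questions. Where on the path does the transition state lie? How high is it? And do the two new bonds close in one motion, or does one of them go first?

We need two conventions. On the bonds, by bond order is meant the Wiberg bond order in the IAO basis. On the energies, what follows is electronic energy at B3LYP-D3(BJ)/def2-SVP in the gas phase wherever nothing else is named, with each barrier counted from the complex of the two partners.

Start at the reactant end and look at the two gaps, from C9 across to C4 and from O1 across to C3. How wide are they there? In the calculation, 1% into the stretch of the path in which the bonds change, the electronic energy at B3LYP-D3(BJ)/def2-SVP in the gas phase stands at 14.4 kcal/mol above the complex of the two partners; C9-C4 is 2.46 Å long (bond order 0.07), O1-C3 is 2.61 Å long (0.04).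

Next, look for the top of the profile. Where is it? The computed path answers that the transition state comes at 38% of the stretch of the path in which the bonds change. How high is it? The saddle point stands for a 24.0 kcal/mol barrier in electronic energy above the complex of the two partners at B3LYP-D3(BJ)/def2-SVP in the gas phase. A single-point energy on the same geometry gives a 26.2 kcal/mol barrier in electronic energy above the complex of the two partners at ωB97M-V/def2-TZVP//B3LYP-D3(BJ)/def2-SVP in the gas phase.

Now the question of sequence, which you can only settle by following each new bond along the whole path. As for the two of them, along the path C9-C4 changes before O1-C3. Can you put a place on that for each bond? You can: C9-C4 reaches half of its change at 42% of the stretch of the path in which the bonds change, while O1-C3 reaches half of its change at 61% of that stretch.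

Finally, go to the product end and look once more at the same two contacts, now sides of the ring. What are their lengths and bond orders, and where does the energy stand? Here 96% into the stretch of the path in which the bonds change, the electronic energy at B3LYP-D3(BJ)/def2-SVP in the gas phase stands at 11.0 kcal/mol below the complex of the two partners; C9-C4 is 1.55 Å long (bond order 0.94), O1-C3 is 1.59 Å long (0.86).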